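`C/[CH:8]=[N+:5](/C)[O-:4].N#C[C:2](C#N)=[CH2:9]>>C[C@H:8]1[N:5](C)[O:4][C:2](C#N)(C#N)[CH2:9]1`

`CC(=O)/[CH:8]=[N+:5](/C)[O-:4].N#C[C:2](C#N)=[CH2:9]>>CC(=O)[C@H:8]1[N:5](C)[O:4][C:2](C#N)(C#N)[CH2:9]1`

The two reactions drawn here belong to one class: read from left to right, each is a 1,3-dipolar cycloaddition of a nitrone to an alkene.

Same in both: the alkene, an ethene with two cyano groups on C2 and a bare methylene end at C9, and the nitrone core, where C8 is double-bonded to N5, N5 carries a methyl group and a formal plus charge, and O4 sits singly bonded on N5 with a formal minus charge. The two nitrones part at one spot, the group on C8, which also carries one hydrogen. In the methyl member that group is a methyl; in the acetyl member it is an acetyl group, joined through its carbonyl carbon. The bond changes are shared by the two reactions: C8-C9 forms, O4-C2 forms, C8-N5 drops to a single bond and C9-C2 drops to a single bond. The changed group therefore stands directly on a reacting atom, C8 being one end of the new bond C8-C9. Each product is an isoxazolidine, a five-membered ring running O4, N5, C8, C9, C2, with C2 holding both cyano groups, N5 its methyl group, and C8 the methyl group of the methyl member or the acetyl group of the acetyl member.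

Each structure is the one optimised at B3LYP-D3(BJ)/def2-SVP, whatever the level of its energy; no lower barrier is named where the two lie within 1.0 kcal/mol; the two barriers have one kind of zero: the separated molecules; the barriers are told in electronic energy, in the gas phase.

The methyl member comes to a barrier of 6.8 kcal/mol at M06-2X/def2-TZVP, the acetyl member to one of 8.1 kcal/mol: the methyl member has the lower one, by 1.3 kcal/mol.

At ωB97M-V/def2-TZVP, the methyl member has a barrier of 6.5 kcal/mol and the acetyl member one of 7.3 kcal/mol; with 0.8 kcal/mol between the two, the barriers are too close to call.

With the change of level the methyl member's barrier moves by -0.3 kcal/mol and the acetyl member's by -0.8 kcal/mol; taken as the acetyl member's barrier less the methyl member's, the gap is +1.3 kcal/mol at M06-2X/def2-TZVP and +0.8 kcal/mol at ωB97M-V/def2-TZVP, a move of 0.5 kcal/mol.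

Over 268 counted pairs, made of 330 reactions of this class, barriers move by 0.7 kcal/mol in the median, gaps by 0.2 kcal/mol, each taken without its sign; in eight of ten pairs the gap moves by 0.5 kcal/mol at most; where the gap is called at M06-2X/def2-TZVP, in 170 pairs, the order holds at ωB97M-V/def2-TZVP in 159, turns in none and is too close to call in 11; the count holds this pair too.

If a further pair of this class is in question, the gap at ωB97M-V/def2-TZVP is usually found within 0.5 kcal/mol of the gap at M06-2X/def2-TZVP; the barriers themselves move at least twice as far: 0.7 kcal/mol in the median against 0.2 kcal/mol; what is counted is how the change of level carries through a pair, not the error of either level.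

Worked on this pair: a move of 0.5 kcal/mol, within the 0.5 kcal/mol that eight of ten keep; the order of the two is called at M06-2X/def2-TZVP and too close to call at ωB97M-V/def2-TZVP.

How often such an estimate holds was counted on some computed cases of the class; for further cases it may hold less often.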